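Let us put the step on the board: `COc1ccc([C:9](=[O:2])/[CH:6]=[C:7](/C)[O:5][CH:3]=O)cc1>>COc1ccc(/[C:9]([O:2][CH:3]=O)=[CH:6]/[C:7](C)=[O:5])cc1`. The bonds come straight off the drawing: O2-C3 forms and O5-C3 breaks. C3 is the formyl carbon, bonded to O5 in the reactant. O2 is the carbonyl oxygen on C9, the carbon that carries the methoxyphenyl ring. O2 and O5 are joined through C9, C6 and C7, and the drawing rewrites the bonds along that chain as well. C9-C6 rises to a double bond and C7-O5 rises to a double bond, while O2-C9 drops to a single bond and C6-C7 drops to a single bond.

The step drawn here, read from left to right, is a 1,5-shift of an acyl group between the two oxygens of an enol ester of a 1,3-dicarbonyl compound.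

Three things are open on our board. How high does the saddle point stand above the reactant? What separates the two sides in energy? And what does each level of theory give for those two entries?

We locate the saddle point and the minima on both sides at B3LYP-D3(BJ)/def2-SVP, in the gas phase, and every other level we write up is a single point on those structures. Barriers are counted from the reactant at its lowest located minimum; unless something else is named they are given in electronic energy, in the gas phase, at B3LYP-D3(BJ)/def2-SVP. For the passage of C3 from O5 to O2, the calculation gives a 9.9 kcal/mol barrier in electronic energy above the reactant at its lowest located minimum at B3LYP-D3(BJ)/def2-SVP in the gas phase. For the step as a whole, we write down a reaction energy in electronic energy between the separate, relaxed molecules of the two sides at B3LYP-D3(BJ)/def2-SVP in the gas phase that comes to 0.3 kcal/mol.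

Now the other levels, one column at a time. We begin with the basis set, and the next column belongs to B3LYP-D3(BJ)/def2-TZVP. Here the saddle point comes out with a 9.5 kcal/mol barrier in electronic energy above the reactant at its lowest located minimum at B3LYP-D3(BJ)/def2-TZVP//B3LYP-D3(BJ)/def2-SVP in the gas phase. Beside that entry we note a reaction energy in electronic energy between the separate, relaxed molecules of the two sides at B3LYP-D3(BJ)/def2-TZVP//B3LYP-D3(BJ)/def2-SVP in the gas phase that comes to 0.0 kcal/mol. For the shift on our board, in electronic energy in the gas phase, the change from B3LYP-D3(BJ)/def2-SVP to B3LYP-D3(BJ)/def2-TZVP//B3LYP-D3(BJ)/def2-SVP moves the barrier, counted from the reactant at its lowest located minimum, by 0.4 kcal/mol, which counts as about the same.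

Then we go through the functionals, starting with the column for PBE0-D3(BJ)/def2-TZVP. Its entry for the saddle point is an 8.1 kcal/mol barrier in electronic energy above the reactant at its lowest located minimum at PBE0-D3(BJ)/def2-TZVP//B3LYP-D3(BJ)/def2-SVP in the gas phase. Underneath we write a reaction energy in electronic energy between the separate, relaxed molecules of the two sides at PBE0-D3(BJ)/def2-TZVP//B3LYP-D3(BJ)/def2-SVP in the gas phase that comes to 0.1 kcal/mol. The shift reads like this: in electronic energy in the gas phase, the change from B3LYP-D3(BJ)/def2-SVP to PBE0-D3(BJ)/def2-TZVP//B3LYP-D3(BJ)/def2-SVP lowers the barrier, counted from the reactant at its lowest located minimum, by 1.9 kcal/mol.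

Next on the board stands ωB97X-D/def2-TZVP. This column opens with an 11.6 kcal/mol barrier in electronic energy above the reactant at its lowest located minimum at ωB97X-D/def2-TZVP//B3LYP-D3(BJ)/def2-SVP in the gas phase. The two sides of the step carry a reaction energy in electronic energy between the separate, relaxed molecules of the two sides at ωB97X-D/def2-TZVP//B3LYP-D3(BJ)/def2-SVP in the gas phase that comes to 0.6 kcal/mol. Once more we mark the shift, and in electronic energy in the gas phase, the change from B3LYP-D3(BJ)/def2-SVP to ωB97X-D/def2-TZVP//B3LYP-D3(BJ)/def2-SVP raises the barrier, counted from the reactant at its lowest located minimum, by 1.7 kcal/mol.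

We close the row with M06-2X/6-31G(d), which has a basis set of its own. The saddle point now carries a 13.0 kcal/mol barrier in electronic energy above the reactant at its lowest located minimum at M06-2X/6-31G(d)//B3LYP-D3(BJ)/def2-SVP in the gas phase. For the step as a whole we enter a reaction energy in electronic energy between the separate, relaxed molecules of the two sides at M06-2X/6-31G(d)//B3LYP-D3(BJ)/def2-SVP in the gas phase that comes to 0.6 kcal/mol. That leaves one shift to write up: in electronic energy in the gas phase, the change from B3LYP-D3(BJ)/def2-SVP to M06-2X/6-31G(d)//B3LYP-D3(BJ)/def2-SVP raises the barrier, counted from the reactant at its lowest located minimum, by 3.1 kcal/mol.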